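Study note on one step, for later: `[c:1]1(c(CN2CCCC2)c2c(nc1)cccc2)[O-:2].Fc1ccc([CH2:4][Br:9])cc1>>n1c2ccccc2c(CN2CCCC2)[c:1]([O:2][CH2:4]c2ccc(cc2)F)c1.[Br-:9]`.

The forecaster pictured O2 attacking the back side of C4 and expelling Br9 in one concerted step. As drawn, the step is a displacement of halide from an alkyl halide by an aryloxide. Reading the drawing myself: O2 is bonded to C1 of the quinoline ring and carries the negative charge. The neighbouring ring carbon bears the pyrrolidinylmethyl group. C4 is the methylene carbon between the fluorophenyl ring and Br9. O2-C4 forms and C4-Br9 breaks, and bromide is the other product.

The forecaster reasoned that the oxide charge would spread into the quinoline ring. It concluded that this would make O2 a softer and weaker nucleophile and raise the barrier. The forecaster expected the aromatic ring next to C4 to help by stabilising a loose transition state. It judged that the para fluorine would change little. The forecaster reasoned that bromide would be an excellent leaving group. It expected only moderate stretching of C4-Br9 in the transition state. It also expected a long forming O2-C4 bond there, well beyond its final length. It guessed a barrier above that of a localised alkoxide.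

Now the calculation. OrbMol v2 (a neural network potential) produced both energies and geometries. Barriers start from the partners' complex, as gas-phase electronic energy, unless noted.

How high is the step? The calculation arrives at a barrier of 14.0 kcal/mol. The blind guess of 10.0 kcal/mol for the barrier proved 4.0 kcal/mol too low. The path started from a single initial conformer.

Next, the bonds and the charge. Wiberg bond orders and charges stem from GFN2-xTB. The substrate has given up charge at the saddle point, and the fluorobenzyl bromide has taken up charge at the transition state. On the ring side of the oxygen, the saddle point has O2-C1 with a bond order of 1.31 in the transition state.

Now the breaking bond. Its computed picture at the transition state includes C4-Br9 with a bond order of 0.48. In the geometries, the calculation gives C4-Br9 of length 1.98 Å at the path's start and C4-Br9 measuring 2.45 Å at the saddle point. The forecast of 2.30 Å for C4-Br9 turned out 0.15 Å too short.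

Last comes the forming bond, where the saddle point shows O2-C4 with a bond order of 0.28. Its geometries give O2-C4 measuring 1.45 Å at the path's product end and O2-C4 measuring 2.09 Å in the transition structure. The guess of 2.05 Å for O2-C4 turned out 0.04 Å too short. The potential was fitted to ωB97M-V in def2-TZVPD.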